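Two bonds have to be made in `O=C(C(F)(F)F)[C:8]#[N+:2][S-:9].C[CH:4]=[O:3]>>C[C@H:4]1[C:8](C(=O)C(F)(F)F)=[N:2][S:9][O:3]1`: C8-C4 and S9-O3. I see no bond that has to break outright. The step drawn here, read from left to right, is a 1,3-dipolar cycloaddition of a nitrile sulfide to a carbonyl group. This way round is computed here as a rival to the other one; whether partners of these two kinds take it in an experiment is not said here.

I take the partners one at a time. In `O=C(C(F)(F)F)[C:8]#[N+:2][S-:9]`, C8 is triple-bonded to N2, and N2 is bonded to S9. N2 carries the formal plus charge and S9 the formal minus charge. C8 also bears a carbonyl group, and that carbonyl carbon bears the trifluoromethyl group. In `C[CH:4]=[O:3]`, C4 is double-bonded to O3 and bears a methyl group.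

Now the other side. The product `C[C@@H:4]1[O:3][S:9][N:2]=[C:8]1C(=O)C(F)(F)F` holds a five-membered ring. C4, C8, N2, S9 and O3 make up that ring. The two new bonds join the ends of the three-atom chain C8, N2, S9 to the pair C4 and O3. C8 starts with two neighbours and ends with three: the carbonyl carbon, N2 and C4. S9 starts bonded to N2 alone and ends bonded to N2 and O3. O3 starts bonded to C4 alone and ends bonded to C4 and S9. C8-N2 is drawn triple on the left and double on the right. C4-O3 drops to a single bond. The formal charges on N2 and S9 are gone from the drawing.

That is all the drawing gives me. Time for numbers. What follows is electronic energy at B3LYP-D3(BJ)/def2-SVP in the gas phase wherever nothing else is named, with each barrier counted from the complex of the two partners. The charges are IAO charges and the bond orders are of Wiberg's kind, in the IAO basis.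

I start with the distances at C8-C4 and S9-O3. At 24% of the stretch of the path in which the bonds change the electronic energy at B3LYP-D3(BJ)/def2-SVP in the gas phase is 16.8 kcal/mol above the complex of the two partners, with C8-C4 at 2.25 Å (bond order 0.16), S9-O3 at 2.64 Å (0.10).

Next, the saddle point. Where does the transition state lie? The transition state comes at 45% of the stretch of the path in which the bonds change. How high does it stand? The calculation gives a 20.7 kcal/mol barrier in electronic energy above the complex of the two partners at B3LYP-D3(BJ)/def2-SVP in the gas phase. Beside it stands a 21.7 kcal/mol barrier in electronic energy above the complex of the two partners at ωB97M-V/def2-TZVP//B3LYP-D3(BJ)/def2-SVP in the gas phase. How far have the bond changes come there? Judged by how far the bond changes have come at the transition state, 37% on average (under 40% early, over 60% late), the transition state is early; the per cent of the stretch says where it lies on the way, which is another measure. Along the path the bonds change in one stage.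

I go back to C8-C4 and S9-O3 once again. At 51% of the stretch of the path in which the bonds change the electronic energy at B3LYP-D3(BJ)/def2-SVP in the gas phase is 20.1 kcal/mol above the complex of the two partners, with C8-C4 at 1.88 Å (bond order 0.53), S9-O3 at 2.45 Å (0.34). At 51% of that stretch the path is not yet at its end: the energy there lies 32.4 kcal/mol above the minimum at the product end of the path. For the whole step I get a -12.3 kcal/mol reaction energy in electronic energy between the minima at the two ends of the path at B3LYP-D3(BJ)/def2-SVP in the gas phase. On the same geometries the more reliable ωB97M-V/def2-TZVP gives this step a reaction energy of -27.8 kcal/mol.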